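Which carbon of the double bond in `CC(C)(C)OC1=CCCC1` takes the oxygen of `[N-]=[N+]=O`: the one carrying the tert-butoxy group, or its neighbour? Begin with the structures, and keep the atom labels in view. One way of joining the two molecules is drawn as `[N-:1]=[N+:8]=[O:7].CC(C)(C)O[C:2]1=[CH:5]CCC1>>CC(C)(C)O[C@@:2]12CCC[C@@H:5]1[O:7][N:8]=[N:1]2`.

What can you read off that drawing? In the ring molecule, C2 bears the tert-butoxy oxygen and C5 bears a hydrogen, and the double bond joins these two atoms inside a five-membered carbon ring. In the small molecule the chain runs N1, N8, O7, with N8 in the middle and a formal positive charge on it. Each end of that chain has to find a carbon. Two bonds form, and a new five-membered ring closes on the old one, sharing C2 and C5.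

Now you can see the fork. On the tert-butoxy-bearing carbon at nitrogen path, N1-C2 and O7-C5 form, giving `CC(C)(C)O[C@@:2]12CCC[C@@H:5]1[O:7][N:8]=[N:1]2`. On the tert-butoxy-bearing carbon at oxygen path, O7-C2 and N1-C5 form, giving `CC(C)(C)O[C@@:2]12CCC[C@@H:5]1[N:1]=[N:8][O:7]2`. In both products C2-C5 drops to a single bond, and O7-N8 drops to a single bond as well. At either transition state the reacting atoms form a ring of five atoms.

That leaves three questions open for you. What does each transition state look like, how high is each barrier, and what tells the two apart?

Take the structures of the transition states. By bond order is meant the Wiberg bond order in the IAO basis, by charge the IAO charge, at B3LYP-D3(BJ)/def2-SVP. Where do they stand along their paths? The transition state is early in both paths. How far have the new bonds come on the nitrogen path? O7-C5 has covered 37% of the way to its product bond order at the transition state of the tert-butoxy-bearing carbon at nitrogen path, and N1-C2 has covered 42% of the way to its product bond order. Turn now to the other pair of bonds. O7-C2 has covered 23% of the way to its product bond order at the transition state of the tert-butoxy-bearing carbon at oxygen path, and N1-C5 has covered 46% of the way to its product bond order. Which of this pair has come further? At the transition state of the tert-butoxy-bearing carbon at oxygen path, N1-C5 is further along than O7-C2.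

Now for the energies. Unless something else is named, an energy here is an electronic energy at ωB97M-V/def2-TZVP on geometries from B3LYP-D3(BJ)/def2-SVP in the gas phase and a barrier is counted from the separated molecules. What barriers do the two paths show? In the calculation, going from the tert-butoxy-bearing carbon at nitrogen path to the tert-butoxy-bearing carbon at oxygen path lowers the barrier in electronic energy above the separated molecules at ωB97M-V/def2-TZVP//B3LYP-D3(BJ)/def2-SVP in the gas phase by 5.2 kcal/mol, from 30.3 kcal/mol to 25.1 kcal/mol. That gives you the answer to the opening question, as far as these paths go: the tert-butoxy-bearing carbon at oxygen path is favoured over the tert-butoxy-bearing carbon at nitrogen path, of the paths computed. Look also at the second pair of values: the barrier in electronic energy above the separated molecules at B3LYP-D3(BJ)/def2-SVP in the gas phase on the tert-butoxy-bearing carbon at nitrogen path, 24.3 kcal/mol, is higher than that on the tert-butoxy-bearing carbon at oxygen path, 18.4 kcal/mol.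

And the two products? The reaction energy in electronic energy between the separate, relaxed molecules of the two sides at ωB97M-V/def2-TZVP//B3LYP-D3(BJ)/def2-SVP in the gas phase on the tert-butoxy-bearing carbon at oxygen path, -18.6 kcal/mol, is lower than that on the tert-butoxy-bearing carbon at nitrogen path, -14.7 kcal/mol.

What sets the two transition states apart in their charges? Start at the nitrogen end of the chain. The charge on N1 at the transition state of the tert-butoxy-bearing carbon at nitrogen path, -0.21 e, and that at the transition state of the tert-butoxy-bearing carbon at oxygen path, -0.19 e, are about the same. Next, look at the two ring carbons. The calculation has C2 with a charge of 0.22 e at the transition state of the tert-butoxy-bearing carbon at nitrogen path and C5 with a charge of -0.11 e. The other saddle point has C2 with a charge of 0.26 e at the transition state of the tert-butoxy-bearing carbon at oxygen path and C5 with a charge of -0.18 e. That leaves the oxygen end of the chain. The charge on O7 at the transition state of the tert-butoxy-bearing carbon at nitrogen path, -0.31 e, is more positive than that at the transition state of the tert-butoxy-bearing carbon at oxygen path, -0.37 e.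

Does the charge on O7 at the transition state go along with the barrier here?

In this pair the lower barrier in electronic energy above the separated molecules at ωB97M-V/def2-TZVP//B3LYP-D3(BJ)/def2-SVP in the gas phase goes with the more negative charge on O7 at the transition state.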